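"How much does the barrier of this step depend on the level of theory?"

Good question, and we start with the drawing, before any number: `C[N+:9](C)([O-:5])[C@@:2]1(C2OCCO2)CC[CH2:8]1>>C[N:9](C)[OH:5].C1COC([C:2]2=[CH:8]CC2)O1`. On the left, C2 belongs to a four-membered carbon ring. It carries two groups: a five-membered ring with two oxygen atoms, and the nitrogen N9. That nitrogen bears two methyl groups and O5, with a formal positive charge on N9 and a formal negative charge on O5. Next to C2 in the four-membered ring stands C8, which carries H8.

As drawn, from left to right, this step is a Cope elimination.

Now compare the two sides. C2-N9 breaks and C8-H8 breaks, while H8-O5 forms. C8-C2 rises to a double bond, and the four-membered ring stays in the product. The nitrogen leaves with its two methyl groups and O5, now neutral and bearing the former H8.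

The saddle point and the minima on both sides were optimised at B3LYP-D3(BJ)/def2-SVP, in the gas phase. Every other level here is a single point on those structures: a new energy at the same atomic positions. That leaves three questions. How high is the saddle point? What number does each single point put on it? How far does each number stand from the one at the geometry's own level?

The level is B3LYP-D3(BJ)/def2-SVP in the gas phase, the energies are given in electronic energy and a barrier is counted from the reactant at its lowest located minimum, unless something else is named. For this step, the calculation finds a barrier of 21.7 kcal/mol in electronic energy above the reactant at its lowest located minimum at B3LYP-D3(BJ)/def2-SVP in the gas phase. The first single point brings a barrier of 19.8 kcal/mol in electronic energy above the reactant at its lowest located minimum at B3LYP/def2-SVP//B3LYP-D3(BJ)/def2-SVP in the gas phase. The second delivers a barrier of 22.9 kcal/mol in electronic energy above the reactant at its lowest located minimum at PBE0-D3(BJ)/def2-SVP//B3LYP-D3(BJ)/def2-SVP in the gas phase. With the third we arrive at a barrier of 26.1 kcal/mol in electronic energy above the reactant at its lowest located minimum at ωB97X-D/def2-SVP//B3LYP-D3(BJ)/def2-SVP in the gas phase. The fourth yields a barrier of 30.9 kcal/mol in electronic energy above the reactant at its lowest located minimum at ωB97M-V/def2-TZVP//B3LYP-D3(BJ)/def2-SVP in the gas phase.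

What about the far end of the path, with the two product molecules apart? Here the optimised structures have a 14.2 kcal/mol reaction energy in electronic energy between the separate, relaxed molecules of the two sides at B3LYP-D3(BJ)/def2-SVP in the gas phase. The first single point comes to a 3.7 kcal/mol reaction energy in electronic energy between the separate, relaxed molecules of the two sides at B3LYP/def2-SVP//B3LYP-D3(BJ)/def2-SVP in the gas phase. The second assigns a 17.1 kcal/mol reaction energy in electronic energy between the separate, relaxed molecules of the two sides at PBE0-D3(BJ)/def2-SVP//B3LYP-D3(BJ)/def2-SVP in the gas phase. From the third we get a 15.2 kcal/mol reaction energy in electronic energy between the separate, relaxed molecules of the two sides at ωB97X-D/def2-SVP//B3LYP-D3(BJ)/def2-SVP in the gas phase. The fourth provides a 13.1 kcal/mol reaction energy in electronic energy between the separate, relaxed molecules of the two sides at ωB97M-V/def2-TZVP//B3LYP-D3(BJ)/def2-SVP in the gas phase.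

Now back to the barrier, and to the distance of each single point from the geometry's own level, in the same order. Take the first: from B3LYP-D3(BJ)/def2-SVP to B3LYP/def2-SVP//B3LYP-D3(BJ)/def2-SVP the barrier, counted from the reactant at its lowest located minimum, falls by 1.9 kcal/mol; both barriers are in electronic energy in the gas phase. For the second, from B3LYP-D3(BJ)/def2-SVP to PBE0-D3(BJ)/def2-SVP//B3LYP-D3(BJ)/def2-SVP the barrier, counted from the reactant at its lowest located minimum, rises by 1.2 kcal/mol; both barriers are in electronic energy in the gas phase. For the third, from B3LYP-D3(BJ)/def2-SVP to ωB97X-D/def2-SVP//B3LYP-D3(BJ)/def2-SVP the barrier, counted from the reactant at its lowest located minimum, rises by 4.4 kcal/mol; both barriers are in electronic energy in the gas phase. And for the fourth, from B3LYP-D3(BJ)/def2-SVP to ωB97M-V/def2-TZVP//B3LYP-D3(BJ)/def2-SVP the barrier, counted from the reactant at its lowest located minimum, rises by 9.2 kcal/mol; both barriers are in electronic energy in the gas phase.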